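The question is which bonds change in the step `C[C@]1(C=O)C[C@:1]2(C)[N:7]=[N:5][C@H:9]1[N:3]=[N:8]2>>C[C@]1(C=O)C[C:1](C)=[N:7][N:5]=[CH:9]1.[N:3]#[N:8]`, and what barrier the calculation gives for it. The step drawn here, read from left to right, is a retro-Diels-Alder loss of dinitrogen from the bicyclic adduct of an azine and an alkene.

C1-N8 and N3-C9 are the two bonds that break, and no bond forms between atoms that were not already joined. The reactant is a bicyclic molecule with C1 and C9 as its bridgeheads, linked by three bridges of two atoms each. One bridge is the nitrogen pair N7 and N5, double-bonded to each other, with N7 on C1 and N5 on C9. The second is the double-bonded pair N8 and N3, with N8 on C1 and N3 on C9. The third is a methylene group on C1 and a quaternary carbon on C9, and that carbon carries a methyl group and a formyl group. Beyond the ring bonds, C1 carries a methyl group and C9 a hydrogen. N8-N3 rises to a triple bond in free dinitrogen. In the six-membered ring that remains, C1-N7 rises to a double bond, C9-N5 rises to a double bond, and N5-N7 drops to a single bond.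

Gas phase, electronic energies, barriers from the reactant at its lowest located minimum; the geometries come from B3LYP-D3(BJ)/def2-SVP. The barrier of this step: 9.1 kcal/mol at B3LYP/def2-SVP; 9.4 kcal/mol at B3LYP-D3(BJ)/def2-SVP; the move, +0.3 kcal/mol. Eight of ten of the 376 steps of its class computed alike show a move between +0.1 kcal/mol and +0.6 kcal/mol, with a median of +0.3 kcal/mol: this step lies inside that span. In the median the class hardly moves, by +0.3 kcal/mol: what matters is the allowance; take the barrier at B3LYP/def2-SVP of a next step computed alike and add the median of its class; the barrier at B3LYP-D3(BJ)/def2-SVP should lie within 0.3 kcal/mol of that: the sum lay that near in eight of ten or more of the steps counted. Taken as it is, this step's barrier at B3LYP/def2-SVP misses the one at B3LYP-D3(BJ)/def2-SVP by 0.3 kcal/mol; adding the median gives 9.4 kcal/mol and leaves 0.0 kcal/mol: within the allowance. This step belongs to the 376 steps counted.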